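Before trusting any number, look at what is drawn: `CC(C)C[C@H:9]([CH3:4])[N+:6](C)(C)[O-:7]>>CC(C)C[CH:9]=[CH2:4].C[N:6](C)[OH:7]` C9 carries a hydrogen, an isobutyl group, the methyl carbon C4 and N6. N6 bears two methyl groups and O7, with a formal positive charge on N6 and a formal negative charge on O7. H4 sits on C4, next to C9. What must change? The H4-C4 and C9-N6 bonds break, H4-O7 forms, and C4-C9 rises to a double bond.

The step drawn here, read from left to right, is a Cope elimination.

The forecaster reasoned that O7 would be a strong internal base. It pictured a single cyclic transfer of H4 to O7. It expected no help for the barrier from conjugation at the new terminal alkene. The forecaster reasoned that neutralising the charges on N6 and O7 should release energy. It judged that the whole exchange of bonds should release energy overall.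

What has to be settled before an energy means anything? What follows is electronic energy at ωB97M-V/def2-TZVP on geometries from B3LYP-D3(BJ)/def2-SVP in the gas phase wherever nothing else is named, with each barrier counted from the reactant at its lowest located minimum.

How high, then, is the climb? The calculation gives a barrier of 26.6 kcal/mol in electronic energy above the reactant at its lowest located minimum at ωB97M-V/def2-TZVP//B3LYP-D3(BJ)/def2-SVP in the gas phase. The blind forecast of 30.0 kcal/mol for the barrier in electronic energy above the reactant at its lowest located minimum at ωB97M-V/def2-TZVP//B3LYP-D3(BJ)/def2-SVP in the gas phase came out 3.4 kcal/mol too high.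

But is bare electronic energy the right measure? Take zero-point energy next. Going from electronic energy to electronic energy with zero-point energy at B3LYP-D3(BJ)/def2-SVP in the gas phase lowers the barrier, counted from the reactant at its lowest located minimum, by 4.1 kcal/mol. That leaves a barrier of 22.5 kcal/mol in electronic energy with zero-point energy above the reactant at its lowest located minimum at ωB97M-V/def2-TZVP//B3LYP-D3(BJ)/def2-SVP in the gas phase.

Enthalpy is the next question. Here the saddle point has a barrier of 22.5 kcal/mol in enthalpy above the reactant at its lowest located minimum at ωB97M-V/def2-TZVP//B3LYP-D3(BJ)/def2-SVP in the gas phase.

And free energy, with every mode harmonic? The step now shows a barrier of 22.7 kcal/mol in free energy (harmonic, 1 atm) above the reactant at its lowest located minimum at ωB97M-V/def2-TZVP//B3LYP-D3(BJ)/def2-SVP in the gas phase. Going from electronic energy to free energy (harmonic, 1 atm) at B3LYP-D3(BJ)/def2-SVP in the gas phase lowers the barrier, counted from the reactant at its lowest located minimum, by 3.9 kcal/mol.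

What of the low modes? Treated after Grimme, the step has a barrier of 22.5 kcal/mol in free energy (low modes after Grimme, 1 atm) above the reactant at its lowest located minimum at ωB97M-V/def2-TZVP//B3LYP-D3(BJ)/def2-SVP in the gas phase.

The standard state of a free energy fixes the reference concentration of a dissolved species, or the reference pressure of a gas, at which that free energy is quoted. Changing it to the molar reference, the calculation reaches a barrier of 22.5 kcal/mol in free energy (low modes after Grimme, 1 M) above the reactant at its lowest located minimum at ωB97M-V/def2-TZVP//B3LYP-D3(BJ)/def2-SVP in the gas phase.

One doubt remains: where does the count begin? The minimum at the reactant end of the path is a starting point of its own. Taken from there, the climb comes to a barrier of 26.7 kcal/mol in electronic energy above the minimum at the reactant end of the path at ωB97M-V/def2-TZVP//B3LYP-D3(BJ)/def2-SVP in the gas phase.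

Where does the step lead? The path arrives at a reaction energy of 2.0 kcal/mol in electronic energy between the minima at the two ends of the path at ωB97M-V/def2-TZVP//B3LYP-D3(BJ)/def2-SVP in the gas phase. Beside it stands a reaction energy of -0.5 kcal/mol in electronic energy between the minima at the two ends of the path at B3LYP-D3(BJ)/def2-SVP in the gas phase.

The two products can also part. The calculation then has a reaction energy of 6.8 kcal/mol in electronic energy between the separate, relaxed molecules of the two sides at ωB97M-V/def2-TZVP//B3LYP-D3(BJ)/def2-SVP in the gas phase. The blind forecast of -10.0 kcal/mol for the reaction energy in electronic energy between the separate, relaxed molecules of the two sides at ωB97M-V/def2-TZVP//B3LYP-D3(BJ)/def2-SVP in the gas phase came out 16.8 kcal/mol too low.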